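`Fc1ccc(-c2cccc[n:8]2)cc1.[CH2:4]1[O:1][O:7]1`

The question: which bonds change at the reacting atoms of this step, and how high is its barrier? On the pyridine, the ring nitrogen N8 has a phenyl ring on one neighbouring carbon, with fluorine at the para position of that phenyl ring, and a plain ring carbon bearing one hydrogen as its other neighbour; on the dioxirane, the methylene carbon C4 bears two hydrogens and is bonded to both O1 and O7, as the reaction shows: `Fc1ccc(-c2cccc[n:8]2)cc1.[CH2:4]1[O:1][O:7]1>>Fc1ccc(-c2cccc[n+:8]2[O-:1])cc1.[CH2:4]=[O:7]`. As drawn, from left to right, this step is an oxidation of a pyridine at nitrogen to its N-oxide by a dioxirane. The pyridine is a six-membered ring of N8 and five carbons, and N8 is neutral as drawn, with two ring neighbours. The dioxirane is a three-membered ring of C4, O1 and O7, in which each oxygen is bonded to the other and to C4. O1 is the atom that changes partners: O1-O7 breaks, O1-C4 breaks, and N8-O1 forms as a new bond, all in the same step. O7 then has C4 as its one neighbour, and O7-C4 rises to a double bond. The right side holds two molecules: the pyridine ring with O1 on N8, where N8 bears a formal positive charge and O1 a formal negative charge, and formaldehyde, made of C4 and O7 with the two hydrogens of C4. In this class two molecules meet at the saddle point; its barriers here are measured from the separated molecules, at B3LYP-D3(BJ)/def2-SVP, on that level's own geometries and harmonic frequencies, each gas ideal at 1 atm, 298.15 K. A free energy of activation holds more than the electronic barrier: the changes in zero-point energy and thermal enthalpy, and the entropy change times minus the temperature. This step shows 9.0 kcal/mol as electronic barrier and 20.9 kcal/mol in free energy, hence a correction of +11.9 kcal/mol. By itself the entropy term is +11.9 kcal/mol: two molecules that moved freely are one unit at the saddle point, and that motion is now vibration. Over 33 counted steps of the class: a median correction of +11.9 kcal/mol, +9.9 kcal/mol to +12.5 kcal/mol for four in five; this step's correction lies inside that range. The electronic barrier of a further step, raised by 11.9 kcal/mol, estimates the barrier in free energy; the margin, 2.0 kcal/mol, was enough for at least four in five counted steps. Applied here the rule yields 20.9 kcal/mol, the calculation 20.9 kcal/mol; that leaves 0.0 kcal/mol, which is inside the margin.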